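Question: how does the addition `[CH:7]#[N+:4][O-:9].O=C1CCC[CH:5]=[C:1]1F>>O=C1CCC[C@H:5]2[O:9][N:4]=[CH:7][C@@:1]12F` run, what does its transition state look like, and how high is its barrier?

Start from the drawn structures. Partner A is `[CH:7]#[N+:4][O-:9]`, which bears N4, C7 and O9, and partner B is `O=C1CCC[CH:5]=[C:1]1F`, which bears C1 and C5. In partner A the three reacting atoms stand in a row, the carbon C7 bearing one hydrogen, the nitrogen N4 a formal positive charge and the oxygen O9 a formal negative charge. In partner B the double bond lies in a six-membered ring. C1 bears the fluorine atom and is bonded to the carbonyl carbon, while C5 bears one hydrogen and a methylene group of the ring. Two bonds form, C7-C1 and O9-C5. The product `O=C1CCC[C@H:5]2[O:9][N:4]=[CH:7][C@@:1]12F` therefore contains a new ring that shares the C1-C5 edge with the old one.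

From the structures alone, the forecaster reasoned that the carbonyl group conjugated with the alkene should leave it short of electrons. It thought the filled orbital of partner A was weighted toward the oxygen end, and it thought the empty orbital of partner B was weighted toward C5. The oxygen end should therefore be further along at the saddle point. The forecaster judged C1 to be a fully substituted centre, so the approach of C7 should trail with the wider gap. For the barrier the forecaster expected the usual range for such additions to activated alkenes, and it expected the carbonyl group to push it down and the substitution at C1 to push it up.

Now the geometry. In the optimised saddle point the reacting atoms form a ring of five atoms, with lengths of 2.16 Å for C7-C1 and 2.27 Å for O9-C5 at the transition state. On the carbon-carbon contact, the forecast of 2.30 Å for C7-C1 came out 0.14 Å too long, which counts as a hit. The forecast of 2.20 Å for O9-C5 came out 0.07 Å too short, which counts as a hit. But the guess that C7-C1 would have the wider gap did not hold: it is the shorter of the two contacts.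

How far has each bond come? For this, the charges are IAO charges and the bond orders are of Wiberg's kind, in the IAO basis, at B3LYP-D3(BJ)/def2-SVP. By that measure C7-C1 has covered 32% of the way to its product bond order at the transition state, and O9-C5 has covered 28% of the way to its product bond order. The blind forecast that O9-C5 would be further along than C7-C1 at the transition state stays open: the calculation does not settle it. Along the reaction coordinate along the path the bonds change in one stage, and the saddle point is early.

What remains is the height. Here energies are given in electronic energy at ωB97M-V/def2-TZVP//B3LYP-D3(BJ)/def2-SVP in the gas phase, unless something else is named, and a barrier is counted from the separated molecules. The calculation finds a barrier of 14.2 kcal/mol in electronic energy above the separated molecules at ωB97M-V/def2-TZVP//B3LYP-D3(BJ)/def2-SVP in the gas phase. Regarding this energy, the blind forecast of 13.0 kcal/mol for the barrier in electronic energy above the separated molecules at ωB97M-V/def2-TZVP//B3LYP-D3(BJ)/def2-SVP in the gas phase came out 1.2 kcal/mol too low, which counts as a hit. The step ends with a -44.4 kcal/mol reaction energy in electronic energy between the separate, relaxed molecules of the two sides at ωB97M-V/def2-TZVP//B3LYP-D3(BJ)/def2-SVP in the gas phase.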